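What does this ring give off, and how high is the barrier to that loss?

Let us start from the drawing: `C[c:3]1[n:6][n:8](-c2ccc([N+](=O)[O-])cc2)[c:5](=O)[o:2]1>>C[C:3]#[N+:6][N-:8]c1ccc([N+](=O)[O-])cc1.O=[C:5]=[O:2]`. The step drawn here, read from left to right, is a loss of carbon dioxide from a 1,3,4-oxadiazol-2(3H)-one to a nitrile imine.

Look first at what sits on the reacting atoms. C3 bears a methyl group. N8 bears a phenyl ring with a nitro group at its para position. C5 bears a carbonyl oxygen outside the ring, an atom without a label. N6 and O2 bear no substituent: N6 is bonded to C3 and N8, and O2 to C3 and C5.

The reactant has a ring of five atoms, in the order O2, C3, N6, N8, C5. Written with localised bonds, it has a double bond between C3 and N6.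

Two bonds break: C3-O2 and N8-C5. Cutting both divides the ring into two fragments, one of two atoms, O2 and C5, and one of three atoms, C3, N6 and N8.

The fragment with O2 and C5 is the carbon dioxide of the product side. C5-O2 rises to a double bond, so C5 has a double bond to each of its two oxygens.

The other fragment is the nitrile imine, an open chain of C3, N6 and N8. C3-N6 is drawn there as a triple bond. N6 has a formal positive charge, and N8 has a formal negative charge.

Each barrier stands above the reactant at its lowest located minimum; every barrier here is an electronic energy at B3LYP-D3(BJ)/def2-SVP; nothing was optimised in a solvent model: the gas-phase geometries are kept, and the energy in such a model is computed on them as they are. This step has a barrier of 52.9 kcal/mol in the gas phase and one of 48.7 kcal/mol in a conductor-like polarizable continuum model of acetonitrile; the shift with the change of medium is -4.2 kcal/mol. In the class as counted, 111 steps, the shifts centre on a median of -4.0 kcal/mol, with eight of ten inside -5.4 kcal/mol to -2.7 kcal/mol; this step, itself counted, lies within that span. For a further step that belongs to this class, take 4.0 kcal/mol off the value in the gas phase, and the result estimates that step's barrier in the conductor-like model of acetonitrile, plus or minus 1.4 kcal/mol, the span's greatest distance from the median; what the margin covers is the shift's spread among the counted steps, not a model's error. Carried out on this step, the rule gives 52.9 kcal/mol less 4.0 kcal/mol, that is 48.9 kcal/mol; the calculation in the conductor-like model of acetonitrile gives 48.7 kcal/mol; the gap, 0.2 kcal/mol, lies inside the margin; the barrier in the gas phase, left as it is, lies 4.2 kcal/mol from the value computed in the conductor-like model of acetonitrile.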